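`Cl[C:4]([CH:1]=[CH2:6])=[CH2:5].N#CCOC(=O)[CH:9]=[CH2:3]`

Let us put the bonds on the board. Two bonds have to be made: C6-C3 forms and C5-C9 forms. No bond is broken outright. Within the diene `Cl[C:4]([CH:1]=[CH2:6])=[CH2:5]`, C6-C1 drops to a single bond, C4-C5 drops to a single bond, and C1-C4 rises to a double bond. In the acrylate `N#CCOC(=O)[CH:9]=[CH2:3]`, C3-C9 drops to a single bond. The chlorine is bonded to C4, and the ester group with its cyanomethyl end is bonded to C9. C9 joins C5, the methylene carbon next to the chlorine-bearing C4, and the unsubstituted end C3 joins C6. What we draw on the right is `N#CCOC(=O)[C@H:9]1[CH2:5][C:4](Cl)=[CH:1][CH2:6][CH2:3]1`, a cyclohexene in which C9 has become a stereocentre.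

At the saddle point the reacting atoms form a ring of six atoms, the diene is s-cis, and the approach is exo. The geometries, the saddle point's and those of the minima on both sides, were optimised at B3LYP-D3(BJ)/def2-SVP in the gas phase; all other levels are single points on them.

Now the questions. How high is the climb from the two free molecules to this saddle point? What energy does the ring closure set free? And how does each answer depend on the level we ask? Before any energy goes on the board we fix our convention: barriers are counted from the separated molecules; unless something else is named they are given in electronic energy, in the gas phase, at B3LYP-D3(BJ)/def2-SVP.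

We begin with the level of the geometries, where the optimised structures yield a barrier of 9.5 kcal/mol in electronic energy above the separated molecules at B3LYP-D3(BJ)/def2-SVP in the gas phase. For the whole step we write beside it a reaction energy of -47.7 kcal/mol in electronic energy between the separate, relaxed molecules of the two sides at B3LYP-D3(BJ)/def2-SVP in the gas phase.

Next on the board we keep the name of the first level and change only its basis set. There the calculation finds a barrier of 12.7 kcal/mol in electronic energy above the separated molecules at B3LYP-D3(BJ)/def2-TZVP//B3LYP-D3(BJ)/def2-SVP in the gas phase. As for the shift, set against B3LYP-D3(BJ)/def2-SVP, B3LYP-D3(BJ)/def2-TZVP//B3LYP-D3(BJ)/def2-SVP raises the barrier, counted from the separated molecules, by 3.2 kcal/mol, both in electronic energy in the gas phase. The step as a whole has a reaction energy of -39.6 kcal/mol in electronic energy between the separate, relaxed molecules of the two sides at B3LYP-D3(BJ)/def2-TZVP//B3LYP-D3(BJ)/def2-SVP in the gas phase.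

Then comes the level whose name carries no dispersion label. We obtain a barrier of 17.6 kcal/mol in electronic energy above the separated molecules at B3LYP/6-31G(d)//B3LYP-D3(BJ)/def2-SVP in the gas phase. Set against B3LYP-D3(BJ)/def2-SVP, B3LYP/6-31G(d)//B3LYP-D3(BJ)/def2-SVP raises the barrier, counted from the separated molecules, by 8.1 kcal/mol, both in electronic energy in the gas phase. For the products we note a reaction energy of -39.5 kcal/mol in electronic energy between the separate, relaxed molecules of the two sides at B3LYP/6-31G(d)//B3LYP-D3(BJ)/def2-SVP in the gas phase.

That leaves the two levels of the other family, one basis set after the other. In the compact basis the single points return a barrier of 11.5 kcal/mol in electronic energy above the separated molecules at M06-2X/6-31G(d)//B3LYP-D3(BJ)/def2-SVP in the gas phase, and set against B3LYP-D3(BJ)/def2-SVP, M06-2X/6-31G(d)//B3LYP-D3(BJ)/def2-SVP raises the barrier, counted from the separated molecules, by 2.0 kcal/mol, both in electronic energy in the gas phase. The products come with a reaction energy of -53.0 kcal/mol in electronic energy between the separate, relaxed molecules of the two sides at M06-2X/6-31G(d)//B3LYP-D3(BJ)/def2-SVP in the gas phase.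

In the extended basis, with diffuse and polarisation functions in its name, the computed value is a barrier of 13.4 kcal/mol in electronic energy above the separated molecules at M06-2X/6-311+G(d,p)//B3LYP-D3(BJ)/def2-SVP in the gas phase. The accompanying entry for the step is a reaction energy of -48.3 kcal/mol in electronic energy between the separate, relaxed molecules of the two sides at M06-2X/6-311+G(d,p)//B3LYP-D3(BJ)/def2-SVP in the gas phase. For the final shift on our board, set against B3LYP-D3(BJ)/def2-SVP, M06-2X/6-311+G(d,p)//B3LYP-D3(BJ)/def2-SVP raises the barrier, counted from the separated molecules, by 3.9 kcal/mol, both in electronic energy in the gas phase.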